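`N#C[C@@H:4]1[C:2](=O)[CH:8]=[C:1]1C1CC1`

One bond has to break in this step, C2-C4, and no new connection is made between atoms that were apart; the other three changes are changes of bond order along the same carbon framework. C2-C8 rises to a double bond, C1-C4 rises to a double bond, and C8-C1 drops to a single bond. The whole change is drawn as `N#C[C@@H:4]1[C:2](=O)[CH:8]=[C:1]1C1CC1>>N#C/[CH:4]=[C:1](\C1CC1)[CH:8]=[C:2]=O`. The reactant `N#C[C@@H:4]1[C:2](=O)[CH:8]=[C:1]1C1CC1` contains a four-membered carbon ring with a ketone and one double bond in it, and a cyclopropyl group is attached to that ring as a substituent. C2 is the carbonyl carbon, joined to C4 and to C8. C8 carries one hydrogen and is double-bonded to C1. C1 carries the cyclopropyl group and is single-bonded to C4. C4 carries one hydrogen and the cyano group, and it is the one stereocentre of the reactant. The bond that breaks therefore joins the carbonyl carbon to the carbon bearing the cyano group, and the cyclopropyl group sits on C1, the ring neighbour of C4. The product `N#C/[CH:4]=[C:1](\C1CC1)[CH:8]=[C:2]=O` is open-chain: the four former ring atoms now run in the order C4, C1, C8, C2. C2 ends the chain as a ketene carbon, double-bonded to C8 and to the oxygen, and C8 keeps its hydrogen. The cyano group stays on C4, which keeps its hydrogen as well, and the cyclopropyl group stays on C1. Across C1-C4 the cyano group is drawn cis to the cyclopropyl group and trans to C8, and the stereocentre at C4 is gone.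

This reaction's class has a card, which rests on 42 reactions of our own computing; each is, as drawn, an electrocyclic ring opening of a cyclobutenone to a vinylketene, and has a path that joins its two ends; all of them are computed here along the path that forms the new stereogenic double bond in the (E) form, and have an alkyl group as their varied group. Energies are electronic energies at ωB97M-V/def2-TZVP//B3LYP-D3(BJ)/def2-SVP in the gas phase; a barrier counts from the minimum at the reactant end of the path. The card's median barrier is 29.1 kcal/mol, and eight of ten of its barriers lie between 25.0 kcal/mol and 33.3 kcal/mol. As an estimate for a member left out, the median of the others has a mean absolute error of 2.5 kcal/mol; for 48% of the members it lies within two kcal/mol. Left out in its turn, this reaction is given 29.1 kcal/mol. The calculation gives a barrier of 20.4 kcal/mol. Among the card's barriers this one lies under the lower end of the span that holds eight of ten. At 8.7 kcal/mol too high, the estimate's miss is larger than the card's mean error of 2.5 kcal/mol. At the saddle point, C2-C4 measures 2.09 Å to 2.19 Å in eight of ten of the card's reactions, 2.12 Å by the card's estimate and 2.11 Å in the calculation. Judged by how far the bond changes have come, the transition state is central.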